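Take the bonds that have to be made and broken in `[CH:8]#[N+:2][O-:1].C/[CH:9]=[N:6]/c1ccccc1>>C[C@@H:9]1[O:1][N:2]=[CH:8][N:6]1c1ccccc1`: C8-N6 and O1-C9 are the two new ones, and as drawn no bond is broken outright. As drawn, from left to right, this step is a 1,3-dipolar cycloaddition of a nitrile oxide to an imine.

What are the two molecules? One partner, `[CH:8]#[N+:2][O-:1]`, is a chain of three heavy atoms: C8, N2 and O1. C8 carries one hydrogen and is tied to N2 by a triple bond. N2 holds the positive formal charge, and O1 holds the negative one. The ends of this chain are C8 and O1, so these are the two atoms that take up new bonds. The other partner, `C/[CH:9]=[N:6]/c1ccccc1`, has its double bond between C9 and N6. What sits on those two atoms? C9 bears a methyl group and a hydrogen, and N6 bears a phenyl group. As drawn, the methyl group and the phenyl group lie on opposite sides of that double bond.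

Which atom meets which? Read the labels: C8 pairs with N6, and O1 pairs with C9. So the carbon end of the chain bonds to the nitrogen of the partner, and the oxygen end bonds to its carbon. And the old multiple bonds? C8-N2 drops to a double bond, and N6-C9 drops to a single bond.

What is new in the product? It has a ring of five atoms and carries no formal charges, and C9, now bonded to O1, is a stereocentre drawn as one enantiomer.

Both barriers are electronic energies in the gas phase, counted from the separated molecules, on geometries from B3LYP-D3(BJ)/def2-SVP. From B3LYP-D3(BJ)/def2-SVP to B3LYP-D3(BJ)/def2-TZVP this step's barrier goes from 8.0 kcal/mol to 10.5 kcal/mol: by +2.5 kcal/mol. In its class, 66 steps computed alike, the same change comes to +3.1 kcal/mol in the median and to between +2.1 kcal/mol and +4.2 kcal/mol in eight of ten: this step lies inside that span. For a next step of this class computed alike: add the class's median to the barrier at B3LYP-D3(BJ)/def2-SVP and allow for 1.1 kcal/mol: in eight of ten or more of these steps the sum lay that near the barrier at B3LYP-D3(BJ)/def2-TZVP. For this step the sum is 11.1 kcal/mol and the barrier at B3LYP-D3(BJ)/def2-TZVP 10.5 kcal/mol: 0.6 kcal/mol apart, within the allowance; taken as it is, the barrier at B3LYP-D3(BJ)/def2-SVP misses that at B3LYP-D3(BJ)/def2-TZVP by 2.5 kcal/mol; this step is one of the 66 steps counted.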